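`N#CC/[C:1](=[CH:8]\COC[CH:2]=[CH2:6])[CH:5]=[CH2:4]`

C1 carries a cyanomethyl group and stands between C8 and C5. C8 bears a methylene group that leads to the ether oxygen, and a second methylene group runs from that oxygen to C2. C2 is double-bonded to the methylene end C6, C5 is double-bonded to the methylene end C4, and C8 is double-bonded to C1.

The step as drawn is `N#CC/[C:1](=[CH:8]\COC[CH:2]=[CH2:6])[CH:5]=[CH2:4]>>N#CC[C:1]1=[CH:5][CH2:4][CH2:6][C@H:2]2COC[C@H:8]21`. As drawn, from left to right, this step is an intramolecular Diels-Alder reaction.

Which bonds change? C8-C2 forms and C4-C6 forms, so two new bonds appear. C1-C5 rises to a double bond. C8-C1 drops to a single bond, C5-C4 drops to a single bond and C2-C6 drops to a single bond. The product holds a six-membered carbon ring fused to a five-membered ring that contains the oxygen.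

What would these structures lead one to expect? The forecaster reasoned that the cyanomethyl group on C1 was only weakly withdrawing. It thought that C2-C6 carried no activating group, so the barrier should be that of an unactivated reaction. The forecaster argued that the short tether would tighten C8-C2 first, and C4-C6 would lag behind in the same event. The transition state should stand at a central position on the path. The path should run in one stage through one transition state.

Where does the transition state lie? The transition state lies at 46% of the stretch of the path in which the bonds change.

What follows is electronic energy at B3LYP-D3(BJ)/def2-SVP in the gas phase, with each barrier counted from the minimum at the reactant end of the path, wherever nothing else is named. How high is the climb to that saddle point? The calculation arrives at a barrier that comes to 21.2 kcal/mol in electronic energy above the minimum at the reactant end of the path at ωB97M-V/def2-TZVP//B3LYP-D3(BJ)/def2-SVP in the gas phase. Next to it stands a barrier that comes to 16.6 kcal/mol in electronic energy above the minimum at the reactant end of the path at B3LYP-D3(BJ)/def2-SVP in the gas phase. The blind forecast of 25.0 kcal/mol for the barrier in electronic energy above the minimum at the reactant end of the path at B3LYP-D3(BJ)/def2-SVP in the gas phase lies 8.4 kcal/mol over the calculated value.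

By bond order is meant the Wiberg bond order in the IAO basis, by charge the IAO charge. The bonds to look at on this stretch are C8-C2 and C4-C6. 50% of the way along the stretch of the path in which the bonds change, the electronic energy at B3LYP-D3(BJ)/def2-SVP in the gas phase lies 16.3 kcal/mol above the minimum at the reactant end of the path; C8-C2 measures 2.19 Å (bond order 0.37), C4-C6 measures 2.24 Å (0.41).

How far have these two bonds come at the transition state? The blind forecast that the transition state would be central does not hold: at the transition state the two forming bonds stand, on average, at 33% of their change in bond order; under 40% counts as early and over 60% as late, so it is early; the per cent of the stretch measures something else, the place on the way.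

And do they change together or one after the other? The blind forecast that C8-C2 would change before C4-C6 along the path does not hold: along the path C4-C6 and C8-C2 change together.

On the form of the path, the forecast that the path would run in one stage holds: along the path the bonds change in one stage.

Past the saddle point, look again at C8-C2 and C4-C6. 98% of the way along the stretch of the path in which the bonds change, the electronic energy at B3LYP-D3(BJ)/def2-SVP in the gas phase lies 24.4 kcal/mol below the minimum at the reactant end of the path; C8-C2 measures 1.70 Å (bond order 0.90), C4-C6 measures 1.69 Å (0.95).

The point at 98% of that stretch is not the path's end: its energy stands 12.7 kcal/mol above the minimum at the product end of the path. The path as a whole has a reaction energy of -37.1 kcal/mol in electronic energy between the minima at the two ends of the path at B3LYP-D3(BJ)/def2-SVP in the gas phase.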